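`COC(=O)c1cccc([C:8]#[N+:5][S-:9])c1.C[CH:7]=[CH2:2]>>COC(=O)c1cccc([C:8]2=[N:5][S:9][C@H:7](C)[CH2:2]2)c1`

`COC(=O)c1cccc([C:8]#[N+:5][S-:9])c1.CO[CH:7]=[CH2:2]>>COC(=O)c1cccc([C:8]2=[N:5][S:9][C@H:7](OC)[CH2:2]2)c1`

One class holds both reactions shown: taken from left to right as drawn, either one is a 1,3-dipolar cycloaddition of a nitrile sulfide to an alkene.

The methyl member and the methoxy member differ in one group, the one on C7: a methyl group in the methyl member, and a methoxy group, bound through its oxygen, in the methoxy member. The left-hand side of either reaction holds two molecules. One is common to both reactions: a benzene ring with an ester group and, meta to it, the nitrile sulfide unit. In that unit C8 carries the benzene ring and is triple-bonded to N5, and N5, with a formal positive charge, is bonded to S9, with a formal negative charge. The other molecule is an alkene with the double bond C2-C7, in which C2 is a methylene end and C7 bears the changed group: propene in the methyl member, methyl vinyl ether in the methoxy member. The right-hand side of either reaction is one molecule with a five-membered ring and no formal charges. The ring runs C8, N5, S9, C7, C2 and back to C8. Two bonds form, C8-C2 and S9-C7. C8-N5 drops to a double bond and C2-C7 drops to a single bond; no bond between two of these atoms is gone altogether. The changed group stands directly on C7, an atom whose bonds change, on both sides: on the left on an alkene carbon, on the right on the ring carbon bonded to S9 and C2.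

A difference of 1.0 kcal/mol or less is too close to call; above that, the lower reaction energy is the more negative or less positive one; the four numbers rest on the structures optimised at B3LYP-D3(BJ)/def2-SVP; gas phase and electronic energy are common to the four reaction energies; either member's reaction energy is a difference between the separate, relaxed molecules of the two sides: right-hand side less left-hand side. The methyl member has a reaction energy of -46.3 kcal/mol at B3LYP-D3(BJ)/def2-SVP, the methoxy member one of -43.6 kcal/mol, so that the methyl member lies 2.7 kcal/mol lower. The reaction energies at B3LYP-D3(BJ)/def2-TZVP are -42.8 kcal/mol (the methyl member) and -40.6 kcal/mol (the methoxy member); the difference comes to 2.2 kcal/mol, and the lower value belongs to the methyl member. Subtracting the methyl member's reaction energy from the methoxy member's gives the energy of a formal exchange: the methoxy member's reaction forwards, the methyl member's backwards. The methyl member's reaction energy shifts by +3.5 kcal/mol between B3LYP-D3(BJ)/def2-SVP and B3LYP-D3(BJ)/def2-TZVP; the methoxy member's shifts by +3.0 kcal/mol; the difference was +2.7 kcal/mol and becomes +2.2 kcal/mol: a change of 0.5 kcal/mol. For 1,131 pairs from 621 reactions of the class, signs aside, the median is 3.6 kcal/mol for a reaction energy's shift and 0.5 kcal/mol for a difference's change, and 1.1 kcal/mol bounds the change in eight pairs out of ten; of 879 pairs with a lower member at B3LYP-D3(BJ)/def2-SVP, that member is still the lower at B3LYP-D3(BJ)/def2-TZVP in 820, the other one in none, and the call is too close in 59; this pair is part of that count. For one more pair from the class, take the difference as it stands at B3LYP-D3(BJ)/def2-SVP and use that value at B3LYP-D3(BJ)/def2-TZVP: eight pairs out of ten stay within 1.1 kcal/mol; the ranking is kept in 820 of 879 ranked pairs; single reaction energies are shifted at least twice as much, 3.6 kcal/mol against 0.5 kcal/mol in the median; what is measured is the change of level, not the error of either level. In this pair the difference changes by 0.5 kcal/mol, within the rule's 1.1 kcal/mol; the methyl member stays the lower member, at B3LYP-D3(BJ)/def2-SVP and at B3LYP-D3(BJ)/def2-TZVP.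

How often such an estimate holds was counted on some computed cases of the class; for further cases it may hold less often.

B3LYP-D3(BJ)/def2-TZVP puts the reaction energies too high: on the same geometries ωB97M-V/def2-TZVP gives -53.9 kcal/mol for the methyl member and -51.6 kcal/mol for the methoxy member.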